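The bonds to be made and broken stand in the labelled reaction `C[S@:9](=[O:4])[CH2:6][CH2:1]CCl>>C[S:9][OH:4].ClC[CH:1]=[CH2:6]`: H1-O4 forms, H1-C1 breaks, C6-S9 breaks, O4-S9 drops to a single bond, and C1-C6 rises to a double bond. The reactant `C[S@:9](=[O:4])[CH2:6][CH2:1]CCl` is a sulfoxide. Its sulfur, S9, carries a methyl group, the oxygen O4 and a three-carbon chain that ends in a chlorine. Along that chain, C6 is bonded to S9, C1 is bonded to C6, and the unlabelled carbon beyond C1 bears the chlorine. H1 is one of the two hydrogens on C1. No second reagent is drawn: one molecule enters and two leave, so this is the fragmentation of a single molecule. The hydrogen that moves travels from carbon to oxygen, from C1 to O4, and O4 remains attached to S9 on both sides. The two bonds that break start at neighbouring carbons, C6 and C1, and the bond between those carbons is the one that becomes double. On the product side, `[CH2:6]=[CH:1]CCl` is allyl chloride, with C1 and C6 as the carbons of its double bond and the chloromethyl group on C1. The other product, `C[S:9][OH:4]`, is methanesulfenic acid: S9 still bears its methyl group and O4, and O4 now bears the former H1. The carbon-chlorine bond and the bond from sulfur to the methyl group appear unchanged on both sides. All three species are drawn neutral, with no formal charge on any atom. All of this belongs to a single step, with one saddle point between the reactant and the two products. The question is how high this saddle point stands.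

No structure was relaxed in a solvent: each number there rests on single points at the gas-phase geometries and is set against the gas phase; energies are electronic, at B3LYP-D3(BJ)/def2-SVP, the barrier counted from the minimum at the reactant end of the path; 0.5 kcal/mol or less counts as about the same. The calculation gives this step a barrier of 24.2 kcal/mol in the gas phase. The conductor-like model raises the barrier by 1.8 kcal/mol in acetonitrile and raises it by 0.9 kcal/mol in toluene. SMD raises the barrier by 0.9 kcal/mol in acetonitrile and raises it by 0.1 kcal/mol in toluene: the second counts as about the same as in the gas phase. The two continuum models part most for acetonitrile: SMD gives a barrier 0.9 kcal/mol lower than the conductor-like model. The charges are IAO charges. The named atoms are the sulfur S9, its oxygen O4, the chain carbons C6 and C1, and the hydrogen H1 on C1, and the bonds that change at them are H1-O4, which forms, H1-C1 and C6-S9, which break, O4-S9, which drops to a single bond, and C1-C6, which rises to a double bond. Signs aside, the named atoms bear 0.54 e less charge at the transition state than at the reactant end of the path. Of every 100 of the 7,221 steps computed alike whose named atoms bear over 0.10 e less charge, signs aside, at the transition state, acetonitrile in the conductor-like model lowers the barrier in 31, leaves it about the same in 37 and raises it in 32: this step is one of the 32 with the higher barrier; in SMD acetonitrile raises this step's barrier. With the geometries unchanged, a better level, ωB97M-V/def2-TZVP, gives this step a gas-phase barrier of 35.2 kcal/mol.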